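`[F:3][C:8][F:2].CC(C)O[C:5]#[C:1]c1ccccc1`

The reacting carbons carry three kinds of group: C8 holds the two fluorine atoms F2 and F3, C5 holds the oxygen of an isopropoxy group, and C1 holds a phenyl ring, as the reaction as drawn shows: `[F:3][C:8][F:2].CC(C)O[C:5]#[C:1]c1ccccc1>>CC(C)O[C:5]1=[C:1](c2ccccc2)[C@:8]1([F:3])[F:2]`. The step drawn here, read from left to right, is an addition of a singlet carbene to an alkyne (a cyclopropene forms). The left side consists of two separate molecules. One is difluorocarbene, in which C8 is drawn uncharged and has two bonds, each of them to fluorine. The other is the alkyne `CC(C)O[C:5]#[C:1]c1ccccc1`, in which a triple bond joins C5 and C1. The right side consists of one molecule, `CC(C)O[C:5]1=[C:1](c2ccccc2)[C:8]1([F:3])[F:2]`, a cyclopropene whose ring has three members. Every atom of the two reactants appears in this molecule, and the drawing shows no by-product. Two bonds are new on the product side: C8-C5 and C8-C1. They attach the one carbon C8 to each of the two alkyne carbons, and C8 is drawn with four bonds on this side, two to fluorine and two to ring carbons. No connection between atoms of the left side is gone on the right, but C5-C1 drops to a double bond, which is the one multiple bond of the ring. In the product, C5 has three neighbours: the isopropoxy oxygen, C1 and C8. Its partner C1 also has three neighbours: the phenyl ring, C5 and C8. Electronic energies in the gas phase are used throughout; a reaction energy is the difference between the separate, relaxed molecules of the two sides; one set of geometries, optimised at B3LYP-D3(BJ)/def2-SVP, serves both levels. This step's reaction energy reads -61.6 kcal/mol at M06-2X/def2-TZVP and -59.3 kcal/mol at ωB97M-V/def2-TZVP; that is a shift of +2.3 kcal/mol. Among the 239 steps counted for this class, the median shift is +2.7 kcal/mol and eight of ten fall between +1.9 kcal/mol and +3.4 kcal/mol; this step is among those counted and lies inside that span. With a further step of this class in hand, the reaction energy at ωB97M-V/def2-TZVP is estimated as the one at M06-2X/def2-TZVP plus 2.7 kcal/mol, give or take 0.8 kcal/mol, that span's farthest reach from its median; it is the shift's spread that the margin measures: how near either level comes to the true value is another matter. Applied to this step, the rule turns -61.6 kcal/mol into -58.9 kcal/mol (plus 2.7 kcal/mol); at ωB97M-V/def2-TZVP the calculation gives -59.3 kcal/mol; 0.4 kcal/mol apart, inside the margin.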